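Notes to self on what the word barrier covers for one cycloaddition. Start with the drawings. The diene `[CH2:1]=[CH:9][C:3](=[CH2:8])C1CC1` has four carbons in a row, C1, C9, C3 and C8, and a cyclopropyl ring hangs on C3, an inner carbon. Both ends, C1 and C8, are plain methylene groups. The other molecule, `[CH2:7]=[CH:5][N+](=O)[O-]`, is a two-carbon alkene: C5 bears the nitro group and C7 is a methylene end. To reach `O=[N+]([O-])[C@H:5]1[CH2:1][CH:9]=[C:3](C2CC2)[CH2:8][CH2:7]1`, C1-C5 forms and C8-C7 forms. C9-C3 rises to a double bond, while C1-C9, C3-C8 and C5-C7 each drop to a single bond. The reacting atoms form a ring of six atoms at the transition state, and its shape is endo.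

The forecaster reasoned that the nitro group pulls electron density out of the alkene and should make it a very reactive partner. It thought the cyclopropyl group would act as a mild donor on the diene, so that the pairing of the two molecules should keep the climb down. For the energy of reaction the forecaster argued that trading two pi bonds for two sigma bonds and a new ring should release a lot of energy, and that losing the conjugation between the nitro group and its former double bond would take a bit back.

Convention before any energy: what follows is electronic energy at ωB97M-V/def2-TZVP on geometries from B3LYP-D3(BJ)/def2-SVP in the gas phase wherever nothing else is named, with each barrier counted from the separated molecules. In that convention the saddle point has a barrier in electronic energy above the separated molecules at ωB97M-V/def2-TZVP//B3LYP-D3(BJ)/def2-SVP in the gas phase that comes to 12.9 kcal/mol. On the height of the climb, the blind forecast of 14.0 kcal/mol for the barrier in electronic energy above the separated molecules at ωB97M-V/def2-TZVP//B3LYP-D3(BJ)/def2-SVP in the gas phase came out 1.1 kcal/mol too high, which counts as a hit. The blind forecast of -41.0 kcal/mol for the reaction energy in electronic energy between the separate, relaxed molecules of the two sides at ωB97M-V/def2-TZVP//B3LYP-D3(BJ)/def2-SVP in the gas phase came out 10.7 kcal/mol too high.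

Now the kinds of energy. Zero-point energy is the vibrational energy that a molecule keeps even in its lowest vibrational state. Including it, going from electronic energy to electronic energy with zero-point energy at B3LYP-D3(BJ)/def2-SVP in the gas phase raises the barrier, counted from the separated molecules, by 1.9 kcal/mol. Next in line, going from electronic energy to enthalpy at B3LYP-D3(BJ)/def2-SVP in the gas phase raises the barrier, counted from the separated molecules, by 1.1 kcal/mol. The step after that is the one to remember: going from electronic energy to free energy (harmonic, 1 atm) at B3LYP-D3(BJ)/def2-SVP in the gas phase raises the barrier, counted from the separated molecules, by 15.5 kcal/mol. With the other treatment of the low modes, going from electronic energy to free energy (low modes after Grimme, 1 atm) at B3LYP-D3(BJ)/def2-SVP in the gas phase raises the barrier, counted from the separated molecules, by 15.8 kcal/mol. Changing the standard state, I get a barrier in free energy (harmonic, 1 M) above the separated molecules at ωB97M-V/def2-TZVP//B3LYP-D3(BJ)/def2-SVP in the gas phase that comes to 26.5 kcal/mol.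

Then the level of theory, on the same geometries throughout: the barrier in electronic energy above the separated molecules in the gas phase, always with the saddle point and the minima on both sides as optimised at B3LYP-D3(BJ)/def2-SVP, comes to 4.7 kcal/mol at B3LYP-D3(BJ)/def2-SVP, 7.5 kcal/mol at M06-2X/6-31G(d), 3.3 kcal/mol at PBE0-D3(BJ)/def2-SVP, 9.6 kcal/mol at ωB97X-D/def2-SVP and 12.9 kcal/mol at ωB97M-V/def2-TZVP. Shifts against the geometry's own level, for quick reference: set against B3LYP-D3(BJ)/def2-SVP, PBE0-D3(BJ)/def2-SVP//B3LYP-D3(BJ)/def2-SVP lowers the barrier, counted from the separated molecules, by 1.4 kcal/mol, both in electronic energy in the gas phase. Then, set against B3LYP-D3(BJ)/def2-SVP, M06-2X/6-31G(d)//B3LYP-D3(BJ)/def2-SVP raises the barrier, counted from the separated molecules, by 2.9 kcal/mol, both in electronic energy in the gas phase. Finally, set against B3LYP-D3(BJ)/def2-SVP, ωB97X-D/def2-SVP//B3LYP-D3(BJ)/def2-SVP raises the barrier, counted from the separated molecules, by 4.9 kcal/mol, both in electronic energy in the gas phase.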